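At the reactant end of the path nothing has started to change, and there are still two separate molecules: `[CH2:9]=[N+:4]=[N-:8].COC(=O)[C:5]#[C:6]C(F)(F)F>>COC(=O)[C:5]1=[C:6](C(F)(F)F)[CH2:9][N:4]=[N:8]1`. The step drawn here, read from left to right, is a 1,3-dipolar cycloaddition of a diazo compound to an alkyne.

Start with the left-hand molecule, diazomethane, `[CH2:9]=[N+:4]=[N-:8]`. It is a chain of three heavy atoms: the carbon C9, which carries two hydrogens; the central nitrogen N4, which has the formal positive charge; and the terminal nitrogen N8, which has the formal negative charge. C9 is drawn with a double bond to N4, and N4 with a double bond to N8. Nothing else is attached to this chain, so the methylene end C9 bears hydrogens alone.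

The other molecule, `COC(=O)[C:5]#[C:6]C(F)(F)F`, is an alkyne with a group on each end of its triple bond. C5 carries a methyl ester group, joined through the carbonyl carbon of the ester. C6 carries a trifluoromethyl group. Neither alkyne carbon has a hydrogen on it.

Now take the two ends of the chain to the two ends of the triple bond. C9 goes to C6, and the new bond C9-C6 forms. N8 goes to C5, and the new bond N8-C5 forms. Those are the two bonds that form in this step, and the drawing shows no bond that breaks outright. C9-N4 drops to a single bond. C6-C5 goes from a triple bond to a double bond. N4-N8 is drawn as a double bond on both sides of the arrow, and the formal charges on the two nitrogens are gone from the product.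

The product, `COC(=O)[C:5]1=[C:6](C(F)(F)F)[CH2:9][N:4]=[N:8]1`, is a five-membered ring with its atoms in the order C5, C6, C9, N4, N8. C5 is bonded to N8 and still carries the ester group. C6 is bonded to C9 and still carries the trifluoromethyl group. The two substituted carbons are joined by the double bond of the ring, C9 is a ring methylene with its two hydrogens, and the two nitrogens are neighbours in the ring.

A bond's progress is the share made of its change in Wiberg bond order from end to end of the path; the energies, electronic, in the gas phase, at B3LYP-D3(BJ)/def2-SVP, count from the complex of the two partners. 8.4 kcal/mol up to the saddle point, -52.8 kcal/mol from end to end of the path. The saddle point has C9-C6 at 2.16 Å (bond order 0.33) and N8-C5 at 2.55 Å (bond order 0.17). There the two forming bonds have come 23% of their way on the mean; in its class, 233 steps computed alike, the median is 27% and eight of ten lie between 23% and 30%: this step lies at the lower edge of that span, within a point of its end. Halved at the median of their reaction energies, -44.0 kcal/mol, these steps show a median of 25% at the saddle points of the more downhill half and of 28% in the other half: in this class the bonds have come less far at the saddle points of the more downhill steps; this step is of the more downhill half. Three classes, computed alike and ordered by their median reaction energies, each with that median and, behind it, the median of how far the bonds have come at its saddle points: this step's class, 233 steps: -44.0 kcal/mol, 27%; a 1,3-dipolar cycloaddition of a sulfine (a thiocarbonyl oxide) to an alkene, 299 steps: -30.6 kcal/mol, 37%; a loss of dihydrogen from a cyclohexa-1,4-diene to an arene, 45 steps: -3.4 kcal/mol, 47%. Eight of ten or more of the steps of this step's class keep within 4 points of its median; allow for as much on a next step of the class; less far the more downhill that next step is. At the more reliable ωB97M-V/def2-TZVP the median reaction energy for the 1,3-dipolar cycloaddition of a sulfine to an alkene would be about -27 kcal/mol in place of -30.6 kcal/mol.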